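What is the barrier of the step `C[C@H:8]1[CH:1]=[C:4](C(=O)C(F)(F)F)[CH2:7][C:6](=O)[O:9]1>>C/[CH:8]=[CH:1]/[C:4](C(=O)C(F)(F)F)=[CH2:7].O=[C:6]=[O:9]`, and how far does that number differ from one level of theory to another?

Two bonds have to break, C7-C6 and C8-O9, and no new pair of atoms is joined. C7-C4 rises to a double bond, C1-C8 rises to a double bond, O9-C6 rises to a double bond, and C4-C1 drops to a single bond. The ring of the reactant has six atoms: C8, C1, C4, C7, C6 and O9. Both breaking bonds lie in this ring, so it opens in two places and gives two molecules. C6 leaves with O9 and its carbonyl oxygen as carbon dioxide. The other four ring atoms, C8, C1, C4 and C7, remain joined as the chain of the diene, with the methyl group on C8 and the trifluoroacetyl group on C4. C7 ends as a methylene end. The step drawn here, read from left to right, is a retro-hetero-Diels-Alder loss of carbon dioxide from a 3,6-dihydro-2-pyranone to a diene.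

The saddle point and the minima on both sides were optimised at B3LYP-D3(BJ)/def2-SVP in the gas phase, and every other level here is a single point on those geometries. How high is the saddle point above the reactant? What energy lies between the two sides of the step? And how far does each number differ at another level?

Energies are given in electronic energy at B3LYP-D3(BJ)/def2-SVP in the gas phase, unless something else is named, and a barrier is counted from the reactant at its lowest located minimum. The climb to the saddle point comes out as a barrier in electronic energy above the reactant at its lowest located minimum at B3LYP-D3(BJ)/def2-SVP in the gas phase that comes to 40.4 kcal/mol. The full step carries a reaction energy in electronic energy between the separate, relaxed molecules of the two sides at B3LYP-D3(BJ)/def2-SVP in the gas phase that comes to 7.2 kcal/mol, with the diene `C=C(/C=C/C)C(=O)C(F)(F)F` and `O=C=O` as its products.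

Three further levels remain, taken in turn. The first of them gives a barrier in electronic energy above the reactant at its lowest located minimum at B3LYP-D3(BJ)/6-31G(d)//B3LYP-D3(BJ)/def2-SVP in the gas phase that comes to 39.8 kcal/mol. For the two sides of the step there is a reaction energy in electronic energy between the separate, relaxed molecules of the two sides at B3LYP-D3(BJ)/6-31G(d)//B3LYP-D3(BJ)/def2-SVP in the gas phase that comes to 8.1 kcal/mol. In electronic energy in the gas phase, the change from B3LYP-D3(BJ)/def2-SVP to B3LYP-D3(BJ)/6-31G(d)//B3LYP-D3(BJ)/def2-SVP moves the barrier, counted from the reactant at its lowest located minimum, by 0.6 kcal/mol, which counts as about the same.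

The second keeps that basis set. The saddle point now stands at a barrier in electronic energy above the reactant at its lowest located minimum at B3LYP/6-31G(d)//B3LYP-D3(BJ)/def2-SVP in the gas phase that comes to 40.3 kcal/mol. The products stand at a reaction energy in electronic energy between the separate, relaxed molecules of the two sides at B3LYP/6-31G(d)//B3LYP-D3(BJ)/def2-SVP in the gas phase that comes to 3.3 kcal/mol. In electronic energy in the gas phase, the change from B3LYP-D3(BJ)/def2-SVP to B3LYP/6-31G(d)//B3LYP-D3(BJ)/def2-SVP moves the barrier, counted from the reactant at its lowest located minimum, by 0.1 kcal/mol, which counts as about the same.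

The last level has another functional and another basis set. The calculation arrives there at a barrier in electronic energy above the reactant at its lowest located minimum at ωB97X-D/def2-TZVP//B3LYP-D3(BJ)/def2-SVP in the gas phase that comes to 46.0 kcal/mol. The step as a whole comes with a reaction energy in electronic energy between the separate, relaxed molecules of the two sides at ωB97X-D/def2-TZVP//B3LYP-D3(BJ)/def2-SVP in the gas phase that comes to 4.5 kcal/mol. In electronic energy in the gas phase, the change from B3LYP-D3(BJ)/def2-SVP to ωB97X-D/def2-TZVP//B3LYP-D3(BJ)/def2-SVP raises the barrier, counted from the reactant at its lowest located minimum, by 5.6 kcal/mol.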